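`Fc1cccc([N:4]=[N+:1]=[N-:2])c1.C=CC(=O)[CH:9]=[CH2:5]`

What are the barrier, the lengths of N4-C5 and N2-C9 at the transition state and the position of that transition state on the path for the step `Fc1cccc([N:4]=[N+:1]=[N-:2])c1.C=CC(=O)[CH:9]=[CH2:5]>>C=CC(=O)[C@H:9]1[N:2]=[N:1][N:4](c2cccc(F)c2)[CH2:5]1`?

On seeing the structures, the forecaster thought that the azide would add across one of the two vinyl groups of the ketone. The step drawn here, read from left to right, is a 1,3-dipolar cycloaddition of an azide to an alkene. Partner A is `[N-:2]=[N+:1]=[N:4]c1cccc(F)c1`, which bears N1, N2 and N4, and partner B is `C=CC(=O)[CH:9]=[CH2:5]`, which bears C5 and C9.

In partner A the chain of three nitrogens runs from N4, which carries the fluorinated benzene ring, through N1 to the end atom N2. In partner B, C9 carries the carbonyl group and C5 is the methylene end of the same vinyl group. The second vinyl group, the carbonyl group and the aryl ring are drawn alike on both sides. Two new bonds are needed: N4-C5 forms at one end and N2-C9 forms at the other. They close a ring made of C9, N2, N1, N4 and C5. In the drawn product N4-N1 drops to a single bond, and C5-C9 drops to a single bond.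

The forecaster reasoned that C5 would be the more accessible carbon. The forecaster mistook N4, which is in fact the nucleophilic end of the azide, for the more electrophilic end, and matched it to C5 in the polarized enone. The forecaster concluded that N4-C5 would be the shorter forming bond at the transition state. N2-C9 next to the carbonyl should stay the longer one. The forecaster reasoned that the fluorine on the ring and the conjugation with the ketone would lower the barrier slightly against an unactivated alkene. The forecaster judged that the transition state would sit roughly midway on the path and be central.

Turning to the calculation, the path has a single stage. At the transition state the reacting atoms form a ring of five atoms, and the arrangement is s-cis: the oxygen of the non-reacting carbonyl group on C9 lies on the same side of its bond to C9 as the double bond C5-C9. The next question is the distance at the nitrogen that carries the aryl ring. The optimised structure has N4-C5 at 2.05 Å at the transition state. The forecast of 2.10 Å for N4-C5 came out 0.05 Å too long, which counts as a hit. At the carbon bearing the carbonyl group the same structure has N2-C9 at 2.25 Å. The forecast of 2.35 Å for N2-C9 came out 0.10 Å too long, which counts as a hit. Side by side, N2-C9 at the transition state, 2.25 Å, is longer than N4-C5, 2.05 Å. Once the ring has closed, the calculation places N4-C5 at 1.46 Å at the product end of the path and N2-C9 at 1.49 Å.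

How far have the bonds come at the saddle point? Here by bond order is meant the Wiberg bond order in the IAO basis, by charge the IAO charge, at B3LYP-D3(BJ)/def2-SVP. The two forming bonds have reached N4-C5 with a bond order of 0.38 at the transition state and N2-C9 with a bond order of 0.30. The bonds inside the two partners show N4-N1 with a bond order of 1.39, C5-C9 with a bond order of 1.49 and N2-N1 with a bond order of 2.13. N4-C5 has made 39% of its change in bond order, and N2-C9 has made 31% of its change in bond order. On average the two forming bonds stand at 35% of their change in bond order. The blind forecast that the transition state would be central does not hold: this is an early transition state. The partners there carry a net charge of 0.01 e on partner A at the transition state and a net charge of -0.01 e on partner B at the transition state.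

The energetics come next. For these, what follows is electronic energy with zero-point energy at ωB97M-V/def2-TZVP on geometries from B3LYP-D3(BJ)/def2-SVP in the gas phase, with each barrier counted from the separated molecules, wherever nothing else is named. The frontier orbitals of the separate partners open this part of the answer. Partner A has the HOMO of partner A at -6.6 eV at B3LYP-D3(BJ)/def2-SVP and the LUMO of partner A at -1.3 eV at B3LYP-D3(BJ)/def2-SVP. Partner B has the HOMO of partner B at -7.0 eV at B3LYP-D3(BJ)/def2-SVP and the LUMO of partner B at -2.3 eV at B3LYP-D3(BJ)/def2-SVP. Paired across the two partners, the gap from the HOMO of partner B to the LUMO of partner A at B3LYP-D3(BJ)/def2-SVP, 5.7 eV, is larger than the gap from the HOMO of partner A to the LUMO of partner B at B3LYP-D3(BJ)/def2-SVP, 4.3 eV.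

The cost of the saddle point splits into what each partner pays to deform and what the two regain from each other. The 19.2 kcal/mol of electronic energy to distort partner A, the 5.6 kcal/mol of electronic energy to distort partner B and the electronic interaction energy of -15.6 kcal/mol between them add up to the barrier of 9.2 kcal/mol in electronic energy above the separated molecules at B3LYP-D3(BJ)/def2-SVP in the gas phase. Partner by partner, the electronic distortion energy of partner A at B3LYP-D3(BJ)/def2-SVP in the gas phase, 19.2 kcal/mol, is larger than that of partner B, 5.6 kcal/mol. For the whole step, from the two molecules to the ring, the calculation has a reaction energy of -27.2 kcal/mol between the separate, relaxed molecules of the two sides, in electronic energy with zero-point energy at ωB97M-V/def2-TZVP//B3LYP-D3(BJ)/def2-SVP in the gas phase. The barrier asked for in the question comes out as a barrier of 16.0 kcal/mol above the separated molecules, in electronic energy with zero-point energy at ωB97M-V/def2-TZVP//B3LYP-D3(BJ)/def2-SVP in the gas phase. The blind forecast of 17.5 kcal/mol for the barrier in electronic energy with zero-point energy above the separated molecules at ωB97M-V/def2-TZVP//B3LYP-D3(BJ)/def2-SVP in the gas phase came out 1.5 kcal/mol too high, which counts as a hit.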